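`CCOC(=O)[CH2:6][c:3]1[n:7][o:5][c:4](=O)[o:1]1`

What happens to the bonds C6-N7, C6-C3, N7-O5 and C4-O1 in `CCOC(=O)[CH2:6][c:3]1[n:7][o:5][c:4](=O)[o:1]1>>CCOC(=O)[CH2:6][N:7]=[C:3]=[O:1].O=[C:4]=[O:5]`?

The step drawn here, read from left to right, is a loss of carbon dioxide from a dioxazolone to an isocyanate (the Lossen type).

Good question; let us take the molecules in turn. The reactant `CCOC(=O)[CH2:6][c:3]1[n:7][o:5][c:4](=O)[o:1]1` is the dioxazolone, a five-membered ring of two carbons, one nitrogen and two oxygens. Its ring runs from C3 to N7, on to O5, on to C4, on to O1 and back to C3. C4 carries a carbonyl oxygen outside the ring. C3 carries the methylene carbon C6, and C6 carries the ethyl ester group. The product side has two separate molecules: the isocyanate `CCOC(=O)CN=C=O` and carbon dioxide `O=C=O`.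

Now the bonds. C6-N7 is the one bond that is new on the product side, and C6-C3 is gone: C6 passes from C3 to N7. N7-O5 and C4-O1 are gone as well. These two breaks cut the ring into two fragments: one holds N7, C3 and O1, the other holds C4, O5 and the carbonyl oxygen. C3-O1 rises to a double bond, and in the isocyanate C3 stands between N7 and O1. O5-C4 rises to a double bond, and C4 in carbon dioxide carries two doubly bonded oxygens.

The energies are electronic, in the gas phase; both levels are run on one set of geometries, from B3LYP-D3(BJ)/def2-SVP; a reaction energy is the difference between the separate, relaxed molecules of the two sides.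

This step's reaction energy is -44.1 kcal/mol at B3LYP/def2-SVP and -40.8 kcal/mol at B3LYP-D3(BJ)/def2-SVP: a shift of +3.3 kcal/mol.

Among the 256 steps counted for this class, the same change of level shifts the reaction energy by +3.5 kcal/mol in the median, by +3.2 kcal/mol to +4.2 kcal/mol in eight of ten; among those counted, this step lies inside that span.

As to a further step of the class, its reaction energy at B3LYP/def2-SVP plus 3.5 kcal/mol stands for the one at B3LYP-D3(BJ)/def2-SVP, usually to within 0.7 kcal/mol, that span's farthest reach from its median; what the margin covers is the shift's spread among the counted steps, not the error of either level.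

On this step: -44.1 kcal/mol plus 3.5 kcal/mol gives -40.6 kcal/mol, where B3LYP-D3(BJ)/def2-SVP gives -40.8 kcal/mol, 0.2 kcal/mol away, inside the margin.

How often such an estimate holds was counted on some computed cases of the class; for further cases it may hold less often.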